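Take `CC[CH:2]=[C:7]=O.CC[C:6](C)=[C:8]=O>>CC[C@H:2]1[C:7](=O)[C@:6](C)(CC)[C:8]1=O` and ask which groups sit on the reacting atoms. The step drawn here, read from left to right, is a [2+2] cycloaddition of two ketenes to a cyclobutane-1,3-dione.

Start with the left-hand molecule, `CC[CH:2]=[C:7]=O`. What do you find on C2? One ethyl group and one hydrogen. C2 is doubly bonded to C7, and the other partner of C7 is an oxygen, also joined by a double bond. Now turn to the second molecule, `CC[C:6](C)=[C:8]=O`. What do you find on C6? An ethyl group and a methyl group, and no hydrogen. C6 is doubly bonded to C8, and the other partner of C8 is again a doubly bonded oxygen. So each molecule brings one carbon with alkyl groups on it, C2 or C6, and one carbon with an oxygen on it, C7 or C8.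

Which atoms join? Follow the labels into `CC[C@H:2]1[C:7](=O)[C@:6](C)(CC)[C:8]1=O`. C2-C8 forms: C2, the carbon that carries the ethyl group and the single hydrogen, is joined to the oxygen-bearing carbon of the partner. C7-C6 forms: the oxygen-bearing carbon of the first molecule bonds to the carbon with the ethyl and methyl groups. And the old carbon-carbon double bonds? C2-C7 drops to a single bond, and C6-C8 drops to a single bond. Both carbon-oxygen double bonds are drawn on each side of the arrow.

What is new in the product? A four-membered ring of carbon atoms, running C2, C7, C6, C8. C7 and C8 are its two ketone carbons. C2 now bears its ethyl group and hydrogen between two ring bonds, C6 its ethyl and methyl groups, and both centres are drawn with a defined configuration.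

In this class two molecules meet at the saddle point; level, geometries and harmonic frequencies: B3LYP-D3(BJ)/def2-SVP, gas phase; both barriers count from the separated molecules. Zero-point energy is what a molecule's vibrations keep at absolute zero; a barrier takes in its change from starting point to saddle point. In electronic energy 17.1 kcal/mol, with zero-point energy 18.4 kcal/mol: this reaction's correction comes to +1.3 kcal/mol. 99 reactions of the class are counted: their median correction is +1.2 kcal/mol, and four of five run from +0.7 kcal/mol to +1.7 kcal/mol. What to try on a further reaction of the class: add 1.2 kcal/mol, allow a margin of 0.5 kcal/mol; at least four cases in five stayed inside that. Here: 17.1 kcal/mol plus 1.2 kcal/mol makes 18.3 kcal/mol, against 18.4 kcal/mol computed: 0.1 kcal/mol apart, inside the margin.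

How often such an estimate holds was counted on some computed cases of the class; for further cases it may hold less often.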